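A: The step is `CC(C)(c1cccc(Cl)c1)[S@@H+:5][SiH2-:7]>>CC(C)(c1cccc(Cl)c1)[S:5][SiH3:7]`. Two bonds change as drawn: S5-H5 breaks and Si7-H5 forms.

B: What does each atom carry at the two ends?

A: On the left, S5 holds H5, Si7 and a tertiary carbon that bears two methyl groups and a chlorophenyl ring. S5 has a formal plus charge, and Si7, with two further hydrogens, has a formal minus charge. On the right both atoms are neutral, the former H5 is bonded to Si7, and the silicon carries three hydrogens.

A: The step drawn here, read from left to right, is a shift of a hydrogen from sulfur to silicon in the Lewis adduct of a silylene with a single thiol molecule, the second half of the insertion into the S-H bond, computed in the gas phase.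

B: One hydrogen moves and there is one saddle point. How high is it? Is there a single number for "the barrier", or several? Which kind of energy do we quote, and from which starting point?

A: We begin from a fixed convention. What follows is electronic energy at ωB97M-V/def2-TZVP on geometries from B3LYP-D3(BJ)/def2-SVP in the gas phase, with each barrier counted from the reactant at its lowest located minimum, wherever nothing else is named. On that footing the saddle point poses a barrier that comes to 20.6 kcal/mol in electronic energy above the reactant at its lowest located minimum at ωB97M-V/def2-TZVP//B3LYP-D3(BJ)/def2-SVP in the gas phase.

B: That is the bare electronic energy. What does zero-point energy make of it?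

A: The step shows a barrier that comes to 18.4 kcal/mol in electronic energy with zero-point energy above the reactant at its lowest located minimum at ωB97M-V/def2-TZVP//B3LYP-D3(BJ)/def2-SVP in the gas phase.

B: And enthalpy?

A: Here the calculation has a barrier that comes to 18.2 kcal/mol in enthalpy above the reactant at its lowest located minimum at ωB97M-V/def2-TZVP//B3LYP-D3(BJ)/def2-SVP in the gas phase.

B: What is the free energy of activation, strictly?

A: The free energy of activation is the free energy of the saddle point minus that of the reactant, the quantity that transition state theory ties to a rate constant. For this saddle point the calculation reports a barrier that comes to 18.6 kcal/mol in free energy (harmonic, 1 atm) above the reactant at its lowest located minimum at ωB97M-V/def2-TZVP//B3LYP-D3(BJ)/def2-SVP in the gas phase.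

B: The low modes can be treated another way. What comes of that?

A: The same saddle point then carries a barrier that comes to 18.5 kcal/mol in free energy (low modes after Grimme, 1 atm) above the reactant at its lowest located minimum at ωB97M-V/def2-TZVP//B3LYP-D3(BJ)/def2-SVP in the gas phase.

B: And the standard state?

A: Moved to the other standard state, the harmonic treatment yields a barrier that comes to 18.6 kcal/mol in free energy (harmonic, 1 M) above the reactant at its lowest located minimum at ωB97M-V/def2-TZVP//B3LYP-D3(BJ)/def2-SVP in the gas phase. The treatment of the low modes yields a barrier that comes to 18.5 kcal/mol in free energy (low modes after Grimme, 1 M) above the reactant at its lowest located minimum at ωB97M-V/def2-TZVP//B3LYP-D3(BJ)/def2-SVP in the gas phase.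

B: Every one of these counts from the reactant at its lowest located minimum. Is there another starting point?

A: The minimum at the reactant end of the path is one of its own, and from it the saddle point poses a barrier that comes to 19.6 kcal/mol in electronic energy above the minimum at the reactant end of the path at ωB97M-V/def2-TZVP//B3LYP-D3(BJ)/def2-SVP in the gas phase.

B: Where does the step lead?

A: It ends with a -46.2 kcal/mol reaction energy in electronic energy between the minima at the two ends of the path at ωB97M-V/def2-TZVP//B3LYP-D3(BJ)/def2-SVP in the gas phase.

B: The geometry calculation gives a -44.3 kcal/mol reaction energy in electronic energy between the minima at the two ends of the path at B3LYP-D3(BJ)/def2-SVP in the gas phase.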